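How high is the barrier when the side chain of `C/[CH:6]=[CH:12]/[CH2:7][O:2][c:5]1[cH:9][cH:3][c:4](OC(=O)OC)[cH:8][cH:1]1` moves from the oxygen onto the ring, and what does the transition state look like?

The forecaster thought of a single concerted shift of the side chain from the oxygen to the neighbouring ring carbon, ending in a cyclohexadienone. Let us look at what is drawn. In `C/[CH:6]=[CH:12]/[CH2:7][O:2][c:5]1[cH:9][cH:3][c:4](OC(=O)OC)[cH:8][cH:1]1` the ring carries the carbonate group on C4 and the ether oxygen O2 on C5. O2 is joined to C7, the methylene end of a four-carbon chain. C7 is joined to C12, which is double-bonded to C6, the carbon that bears the methyl group. C9 is the ring carbon next to C5. In `[CH2:7]=[CH:12][C@@H:6](C)[C@@H:9]1[CH:3]=[C:4](OC(=O)OC)[CH:8]=[CH:1][C:5]1=[O:2]` C9 and C6 are bonded, so C9-C6 forms and O2-C7 breaks. C5-O2 and C7-C12 each rise to a double bond, and C12-C6 drops to a single bond. Inside the ring, C3-C4 and C8-C1 rise to double bonds, while C9-C5, C9-C3 and C5-C1 drop to single bonds.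

The step drawn here, read from left to right, is a Claisen-type [3,3]-sigmatropic rearrangement of an allyl vinyl or allyl aryl ether, sulfide or amine.

Six of the labelled atoms, O2, C7, C12, C6, C9 and C5, form the ring of the chair-shaped transition state.

The forecaster reasoned that the barrier would have to pay for the loss of the ring's benzene character. It judged the carbonate group on C4 to be remote from the reacting atoms, with a slight raising effect at most. The forecaster expected the methyl group on C6 to add a small cost. The forecaster guessed one figure for the barrier from these costs. For the geometry, the forecaster pictured O2-C7 stretched beyond a normal single bond. It reasoned that C9-C6 would stay long, because bond formation at a ring carbon should trail the cleavage of the weaker allylic ether link. The forecaster concluded that both partial bonds would still be clearly partial, and that the transition state would be central.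

Now for the calculation. Energies are given in free energy (harmonic, 1 atm) at ωB97M-V/def2-TZVP//B3LYP-D3(BJ)/def2-SVP in the gas phase, unless something else is named, and a barrier is counted from the reactant at its lowest located minimum. Set against `C/C=C/COc1ccc(OC(=O)OC)cc1`, the product `C=C[C@@H](C)[C@@H]1C=C(OC(=O)OC)C=CC1=O` comes with a reaction energy in free energy (harmonic, 1 atm) between the separate, relaxed molecules of the two sides at ωB97M-V/def2-TZVP//B3LYP-D3(BJ)/def2-SVP in the gas phase that comes to 11.4 kcal/mol. For the step itself, the climb comes out as a 38.8 kcal/mol barrier in free energy (harmonic, 1 atm) above the reactant at its lowest located minimum at ωB97M-V/def2-TZVP//B3LYP-D3(BJ)/def2-SVP in the gas phase. The blind forecast of 33.0 kcal/mol for the barrier in free energy (harmonic, 1 atm) above the reactant at its lowest located minimum at ωB97M-V/def2-TZVP//B3LYP-D3(BJ)/def2-SVP in the gas phase came out 5.8 kcal/mol too low.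

Next, the geometry of the saddle point. The new bond ends with a C9-C6 distance of 1.58 Å at the product end of the path, and the optimised structure has a C9-C6 distance of 2.23 Å at the transition state. The forecast of 2.25 Å for C9-C6 came out 0.02 Å too long, which counts as a hit. The breaking bond starts from an O2-C7 distance of 1.45 Å at the reactant end of the path and stands at an O2-C7 distance of 2.24 Å at the transition state. The forecast of 1.95 Å for O2-C7 came out 0.29 Å too short. The saddle point has a single imaginary frequency of 326i cm-1. Of the stretching of the two forming and breaking bonds in the imaginary mode, C9-C6 makes up 57%. Between the two ends, the path has a single stage.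

What about the other bonds, and the electrons? The charges are IAO charges and the bond orders are of Wiberg's kind, in the IAO basis, at B3LYP-D3(BJ)/def2-SVP. At the oxygen and in the chain we find C5-O2 with a bond order of 1.49 at the transition state, C7-C12 with a bond order of 1.58 and C12-C6 with a bond order of 1.35. The ring holds C9-C5 with a bond order of 1.16, C9-C3 with a bond order of 1.27 and C5-C1 with a bond order of 1.17. Its other two changing bonds are C3-C4 with a bond order of 1.53 and C8-C1 with a bond order of 1.61. The oxygen's charge runs from -0.37 e on O2 at the reactant end of the path to -0.46 e on O2 at the transition state. At its departing partner, the charge runs from -0.04 e on C7 at the reactant end of the path to -0.17 e on C7 at the transition state.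

How far have the forming and breaking bonds come? C9-C6 has covered 39% of the way to its product bond order, and O2-C7 has covered 75% of the way to its product bond order. The two forming and breaking bonds have made 57% of their change in bond order on average. The blind forecast that the transition state would be central holds: the transition state is central.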